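`C[c:8]1[n:2][n:9][cH:3][n:4][n:6]1.CO[C:10]#[C:5]C>>CO[C:10]1=[C:5](C)[C@@H:3]2[N:9]=[N:2][C@@:8]1(C)[N:6]=[N:4]2`

`C[c:8]1[n:2][n:9][cH:3][n:4][n:6]1.CC[C:10]#[C:5]C>>CC[C:10]1=[C:5](C)[C@H:3]2[N:9]=[N:2][C@:8]1(C)[N:6]=[N:4]2`

Read from left to right, both reactions drawn here are of one class: each is a Diels-Alder reaction of an azine with an alkyne.

The single change between the two structures is the group on C10: the methoxy member has a methoxy group there, bonded through its oxygen, and the ethyl member has an ethyl group, bonded through its methylene carbon. C10 is one of the two alkyne carbons and gains a bond in the reaction; the changed group sits directly on this reacting atom, next to C5. The other alkyne carbon, C5, carries a methyl group in both members. The azine is the same molecule in both, a methyl-substituted tetrazine. Its ring has six atoms, four of them nitrogen and two of them carbon. In that ring C8 bears the methyl group and C3 a hydrogen. In both members two bonds form, C8-C10 and C3-C5, and none breaks. C10-C5 goes from a triple to a double bond. N2-N9 and N6-N4 each rise to a double bond, while C8-N2, C8-N6, N9-C3 and N4-C3 each drop to a single bond. Each product is a bicycle with C3 and C8 as bridgeheads, linked by three two-atom bridges: N2-N9, N6-N4 and C10-C5. The methoxy or ethyl group remains on C10 in the carbon bridge.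

Every barrier below is an electronic energy at B3LYP-D3(BJ)/def2-SVP; at 1.0 kcal/mol or less a gap counts as too close to call; no structure is optimised anew in the solvent model: the geometries are the gas-phase ones; a barrier means, for both members, the height above the separated molecules.

In the gas phase the barrier is 13.1 kcal/mol for the methoxy member and 15.0 kcal/mol for the ethyl member; the gap is 1.9 kcal/mol, and the lower barrier is the methoxy member's.

In a conductor-like polarizable continuum model of acetonitrile one finds a barrier of 12.8 kcal/mol for the methoxy member and of 14.6 kcal/mol for the ethyl member: the methoxy member has the lower barrier, by 1.8 kcal/mol.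

From the gas phase to the conductor-like model of acetonitrile the methoxy member's barrier moves by -0.3 kcal/mol and the ethyl member's by -0.4 kcal/mol; the gap, the ethyl member's barrier less the methoxy member's, goes from +1.9 kcal/mol to +1.8 kcal/mol: a move of 0.1 kcal/mol.

Across 100 counted pairs of 84 reactions in this class, 0.3 kcal/mol is the median size of a barrier's move and 0.4 kcal/mol that of a gap's; eight of ten gaps move by 0.9 kcal/mol or less; of the 46 pairs whose gap is called in the gas phase, the order in the conductor-like model of acetonitrile is the same in 33, the reverse in 1 and too close to call in 12; this pair is among those counted.

With a further pair of the class in view, carry the gap over from the gas phase to the conductor-like model of acetonitrile unchanged and allow 0.9 kcal/mol, which covers eight cases of ten; the barriers themselves move no further in this class: 0.3 kcal/mol in the median against 0.4 kcal/mol; what is counted is what the change of medium does to a pair's gap, not the error of the continuum model.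

This pair's own move of the gap, 0.1 kcal/mol, lies within the 0.9 kcal/mol that covers eight cases of ten; the pair's order holds: the methoxy member has the lower barrier in the gas phase and in the conductor-like model of acetonitrile.

How often such an estimate holds was counted on some computed cases of the class; for further cases it may hold less often.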